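All the forecaster had was the drawing and the list of bonds that change. It saw the atoms and their labels, and it saw no energy, no distance and no bond order from the calculation. The drawing is this: `c1ccc([N+:7](=[CH2:9])[O-:2])cc1.Cl[C:1]#[CH:6]>>Cl[C:1]1=[CH:6][CH2:9][N:7](c2ccccc2)[O:2]1`. As drawn, from left to right, this step is a 1,3-dipolar cycloaddition of a nitrone to an alkyne. Partner A is `[CH2:9]=[N+:7]([O-:2])c1ccccc1`, which bears O2, N7 and C9, and partner B is `[CH:6]#[C:1]Cl`, which bears C1 and C6.

Read it the way you would read any scheme on a whiteboard. C9 is a methylene carbon on N7, and N7 also carries O2 and a phenyl ring. N7 has the formal plus charge and O2 the formal minus charge. On the other molecule C1 bears the chlorine and C6 bears the lone hydrogen, with a triple bond between them. Two bonds form, C9-C6 and O2-C1. The new ring holds five atoms, namely C1, C6, C9, N7 and O2. In that ring C9-N7 drops to a single bond and C6-C1 is drawn as a double bond, with the chlorine still on C1.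

The forecaster reasoned that the straight alkyne must bend on the way in, and it expected that to cost more than the same addition to an alkene. It thought the phenyl group on N7 would steady partner A and add a little to the climb. It expected the chlorine to lower the empty orbital of partner B and help C9 attack C6. The forecaster judged that these effects would partly cancel, and that its barrier figure should rest on that balance. The forecaster mistook C9 for the more nucleophilic end of the dipole, which in a nitrone is the oxygen, and reasoned that C6 was the more accessible alkyne carbon, so it expected C9-C6 to be the shorter of the two forming bonds at the transition state. The forecaster expected both forming bonds to be still a good way from their final lengths and the triple bond to be only lightly disturbed. It reasoned that a ring gained with two new sigma bonds should give off a lot of energy, and it concluded that the transition state would be early.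

On to what the calculation found for this pair. The path has a single stage, and the saddle point carries a single imaginary frequency of 393i cm-1. The level is ωB97M-V/def2-TZVP//B3LYP-D3(BJ)/def2-SVP in the gas phase, the energies are given in electronic energy and a barrier is counted from the separated molecules, unless something else is named.

The first cost to look at is the bending of the two partners. The electronic distortion energy of partner B at B3LYP-D3(BJ)/def2-SVP in the gas phase, 9.6 kcal/mol, is larger than that of partner A, 7.2 kcal/mol. Once in that shape the two partners meet with an electronic interaction energy of -11.8 kcal/mol between the two distorted partners at the transition state at B3LYP-D3(BJ)/def2-SVP in the gas phase. The 7.2 kcal/mol of electronic energy to distort partner A, the 9.6 kcal/mol of electronic energy to distort partner B and the electronic interaction energy of -11.8 kcal/mol between them add up to the barrier of 5.0 kcal/mol in electronic energy above the separated molecules at B3LYP-D3(BJ)/def2-SVP in the gas phase. The number to take away for the climb is a 9.4 kcal/mol barrier at ωB97M-V/def2-TZVP//B3LYP-D3(BJ)/def2-SVP in the gas phase, in electronic energy, above the separated molecules. The blind forecast of 17.0 kcal/mol for the barrier in electronic energy above the separated molecules at ωB97M-V/def2-TZVP//B3LYP-D3(BJ)/def2-SVP in the gas phase proved 7.6 kcal/mol too high. Across the whole step the calculation has a reaction energy of -59.0 kcal/mol at ωB97M-V/def2-TZVP//B3LYP-D3(BJ)/def2-SVP in the gas phase, in electronic energy, between the separate, relaxed molecules of the two sides.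

Now for the carbon-carbon bond that joins the two molecules. The optimised structure has a C9-C6 distance of 2.28 Å at the transition state. The forecast of 2.20 Å for C9-C6 proved 0.08 Å too short, which counts as a hit. The other new bond comes in with an O2-C1 distance of 2.19 Å. The forecast of 2.35 Å for O2-C1 proved 0.16 Å too long. The guess that C9-C6 would be the shorter of the two forming bonds did not hold. For comparison, the closed ring has a C9-C6 distance of 1.51 Å at the product end of the path and an O2-C1 distance of 1.36 Å. The motion in the imaginary mode divides between the two: C9-C6 makes up 60% of the stretching of the two forming bonds in the imaginary mode, and O2-C1 makes up 40% of the stretching of the two forming bonds in the imaginary mode.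

Bond orders are Wiberg bond orders in the IAO basis and charges are IAO charges, at B3LYP-D3(BJ)/def2-SVP. How far has the reaction come at the saddle point? The bond order of C9-C6 at the transition state, 0.29, and that of O2-C1, 0.25, are about the same. The bonds present in the starting molecules carry a C9-N7 bond order of 1.41 at the transition state, a C6-C1 bond order of 2.51 and an N7-O2 bond order of 1.24. Counted as progress, C9-C6 stands at 28% of its change in bond order, and O2-C1 stands at 23% of its change in bond order. On average the two forming bonds stand at 26% of their change in bond order. On the look of the transition state, the blind forecast that the transition state would be early holds: the saddle point is early.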